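`CCOC(=O)[C@H](C)[c:3]1[n:9][s:6][c:2](=O)[o:5]1>>CCOC(=O)[C@H](C)[C:3]#[N+:9][S-:6].O=[C:2]=[O:5]`

`COC(OC)[C@H](C)[c:3]1[n:9][s:6][c:2](=O)[o:5]1>>COC(OC)[C@H](C)[C:3]#[N+:9][S-:6].O=[C:2]=[O:5]`

Read from left to right, both reactions drawn here are of one class: each is a loss of carbon dioxide from a 1,3,4-oxathiazol-2-one to a nitrile sulfide.

The single change between the two structures is one group: the ethoxycarbonyl member carries an ethyl ester group there, and the dimethoxymethyl member carries a carbon bearing two methoxy groups and a hydrogen. Everything else in the two reactants is the same. Each reactant holds a five-membered ring of two carbons, one nitrogen, one sulfur and one oxygen. Around this ring, C3 is joined to N9 and O5, S6 lies between N9 and C2, and C2 is joined to O5 and carries an exocyclic carbonyl oxygen. C3 also bears the side chain, whose attached carbon is a stereocentre with a methyl group, a hydrogen and the varied group. The varied group stands on no reacting atom: it is attached to the carbon next to C3. In both reactions C3-O5 breaks and S6-C2 breaks, and the ring opens into two products. One is the nitrile sulfide, with C3 drawn triply bonded to N9, a positive charge on N9, a negative charge on the terminal S6, and the side chain intact. The other is carbon dioxide, made up of C2, O5 and the carbonyl oxygen, with C2-O5 drawn as a double bond.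

Both members' barriers are counted from the reactant at its lowest located minimum; two barriers that lie 1.0 kcal/mol or less apart count as too close to call; every barrier below is an electronic energy in the gas phase; the geometries come from B3LYP-D3(BJ)/def2-SVP for both levels.

The ethoxycarbonyl member comes to a barrier of 38.5 kcal/mol at M06-2X/def2-TZVP, the dimethoxymethyl member to one of 36.4 kcal/mol; between the two lies a gap of 2.1 kcal/mol, the dimethoxymethyl member being the lower.

The ethoxycarbonyl member's barrier stands at 39.5 kcal/mol and the dimethoxymethyl member's at 37.4 kcal/mol at ωB97M-V/def2-TZVP: the two lie 2.1 kcal/mol apart, and the dimethoxymethyl member has the lower barrier.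

The ethoxycarbonyl member's barrier moves by +1.0 kcal/mol from M06-2X/def2-TZVP to ωB97M-V/def2-TZVP, the dimethoxymethyl member's by +1.0 kcal/mol; the gap, the dimethoxymethyl member's barrier less the ethoxycarbonyl member's, stays at -2.1 kcal/mol: no move, to the tenth.

Among 189 counted pairs that 157 reactions of the class form, a barrier's move has a median size of 1.1 kcal/mol, a gap's move one of 0.1 kcal/mol, and eight of ten gaps move by no more than 0.3 kcal/mol; among the 97 pairs with a called gap at M06-2X/def2-TZVP the order is the same at ωB97M-V/def2-TZVP for 96, the other way round for none and too close to call for 1; this pair is among those counted.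

Turning to a further pair of the class, carry the gap over from M06-2X/def2-TZVP to ωB97M-V/def2-TZVP unchanged and allow 0.3 kcal/mol, which covers eight cases of ten; a barrier by itself moves by 1.1 kcal/mol in the median, at least twice as far as a gap (0.1 kcal/mol); the 0.3 kcal/mol comes from the spread of the gaps' moves and holds nothing of the error of either level.

Here the gap moves by 0.0 kcal/mol and so lies within the 0.3 kcal/mol that eight of ten keep; the order of the two holds, with the dimethoxymethyl member the lower at M06-2X/def2-TZVP as at ωB97M-V/def2-TZVP.

How often such an estimate holds was counted on some computed cases of the class; for further cases it may hold less often.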